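`C/[N:3]=[CH:1]/[CH:6]=[C:2](/c1cccc(Cl)c1)[O:8][C:4](C)=O`

Notes on this one, bonds to track: N3-C4 and O8-C4, in this step: `C/[N:3]=[CH:1]/[CH:6]=[C:2](/c1cccc(Cl)c1)[O:8][C:4](C)=O>>C[N:3](/[CH:1]=[CH:6]\[C:2](c1cccc(Cl)c1)=[O:8])[C:4](C)=O`.

The step drawn here, read from left to right, is a 1,5-shift of an acyl group from oxygen to nitrogen.

Left side. The reactant is an open chain running O8, C2, C6, C1, N3, with an imine at the nitrogen end and an enol acetate at the oxygen end. The imine part is the N3-C1 double bond, and N3 carries a methyl group. The enol part is the C6-C2 double bond, and C2 carries a meta-chlorophenyl ring as well as O8. The acetyl carbon C4 sits on O8 and has a methyl group and its own carbonyl oxygen. In the drawing, O8 and C1 stand on the same side of the C6-C2 double bond.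

Right side. The product is one molecule with an amide at one end and an aryl ketone at the other, linked by a two-carbon alkene unit. N3-C4 is the new bond, which makes N3 the amide nitrogen. O8-C4 is lost, and C4 is now the amide carbonyl carbon. C2-O8 rises to a double bond, giving the ketone. N3-C1 drops to a single bond. C6-C2 drops to a single bond too. C1-C6 rises to a double bond, and the drawing has N3 and C2 on the same side of it. Neither molecule carries a formal charge.

A reaction energy here is the product side's energy less the reactant side's, taken between the reactant and the product, each at its lowest located minimum; in this class one molecule becomes another; the geometries, the harmonic frequencies and the energies all come from one level, B3LYP-D3(BJ)/def2-SVP in the gas phase; free energies are for ideal gases at 298.15 K, each species at 1 atm. A correction of +2.5 kcal/mol leads from this step's reaction energy of -12.5 kcal/mol in electronic energy to -10.0 kcal/mol in free energy. The number of molecules stays the same, so translation and nearly all rotation carry over: the entropy term alone comes to +1.3 kcal/mol; zero-point energy and thermal enthalpy make up the other +1.2 kcal/mol of the correction. Whatever the class, over 14,077 computed steps in which one molecule becomes another, the largest with 26 non-hydrogen atoms, the median of the corrections is 0.0 kcal/mol and four in five fall between -1.7 kcal/mol and +2.8 kcal/mol; where no class is known, nothing is added to the electronic reaction energy; keep a margin of 2.8 kcal/mol. In this class by itself 156 steps are counted: a median correction of +1.4 kcal/mol, with four in five from +0.5 kcal/mol to +2.4 kcal/mol; this step's own correction lies over that range. The reaction energy in free energy of a further step of this class is estimated by its electronic reaction energy plus 1.4 kcal/mol, the margin being 1.0 kcal/mol (how far that range reaches from its median); both margins are on the correction between the two kinds of energy, neither on the level's own error. On this step the coarser rule adds nothing: -12.5 kcal/mol against -10.0 kcal/mol computed, 2.5 kcal/mol apart, inside the coarser rule's margin of 2.8 kcal/mol. By the class's median, -12.5 kcal/mol plus 1.4 kcal/mol, the estimate for this step is -11.1 kcal/mol: a gap of 1.1 kcal/mol to the computed -10.0 kcal/mol, outside the class's margin of 1.0 kcal/mol; the nearer estimate is the class's.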